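`C1CO[B:9]([CH2:2][CH:7]=[CH2:3])O1.CC[CH:6]=[O:8]`

The bonds to make are C3-C6 and B9-O8, and the bond to break is C2-B9, in `C1CO[B:9]([CH2:2][CH:7]=[CH2:3])O1.CC[CH:6]=[O:8]>>CC[C@H:6]([CH2:3][CH:7]=[CH2:2])[O:8][B:9]1OCCO1`. As drawn, from left to right, this step is an allylboration of an aldehyde. On the left stands the allyl boronic ester `[CH2:3]=[CH:7][CH2:2][B:9]1OCCO1`: B9 sits in a five-membered ring with two oxygens and two carbons, and its third bond goes to C2, the methylene carbon of the allyl chain that carries boron. C2 is joined to C7, and C7 carries the double bond to C3, a terminal methylene carbon. The partner is propanal, `CC[CH:6]=[O:8]`: C6 is the aldehyde carbon, bearing a hydrogen and an ethyl group, with O8 double-bonded to it. On the right stands one molecule, `[CH2:2]=[CH:7][CH2:3][C@@H:6](CC)[O:8][B:9]1OCCO1`, a boric ester. C6 is a stereocentre here, drawn as a single configuration, and carries the hydrogen, the ethyl group, O8 and C3. Boron passes from C2 to O8, and B9 has three oxygens around it on this side. O8-C6 drops to a single bond. C3-C7 drops to a single bond as well, C7-C2 rises to a double bond, and C2 is the terminal methylene carbon of the new alkene. All energies are electronic energies in the gas phase; the geometries come from B3LYP-D3(BJ)/def2-SVP and stay the same at both levels; each reaction energy is taken between the separate, relaxed molecules of the two sides. This step's reaction energy is -42.2 kcal/mol at B3LYP-D3(BJ)/def2-SVP and -40.6 kcal/mol at ωB97M-V/def2-TZVP; the shift is +1.6 kcal/mol. Within the class, over 98 counted steps, the same change of level shifts the reaction energy by +2.0 kcal/mol in the median, by +0.6 kcal/mol to +2.9 kcal/mol in eight of ten; this step, one of those counted, lies inside that span. As to a further step of the class, the reaction energy at ωB97M-V/def2-TZVP is estimated as the one at B3LYP-D3(BJ)/def2-SVP plus 2.0 kcal/mol, with a margin of 1.4 kcal/mol (how far the span above reaches from its median); what the margin covers is the shift's spread among the counted steps, not the error of either level. For this step the rule yields -42.2 kcal/mol plus 2.0 kcal/mol, that is -40.2 kcal/mol, against -40.6 kcal/mol at ωB97M-V/def2-TZVP, a gap of 0.4 kcal/mol, inside the margin.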